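Two bonds have to be made in `CC(C)/[CH:7]=[S+:9]/[O-:4].C[C:2](C)=[CH:3]C=O>>CC(C)[C@@H:7]1[S:9][O:4][C@@H:3](C=O)[C:2]1(C)C`, C7-C2 and O4-C3. As drawn, from left to right, this step is a 1,3-dipolar cycloaddition of a sulfine (a thiocarbonyl oxide) to an alkene. C7-S9 drops to a single bond, and C2-C3 drops to a single bond. In the drawn product, C7, S9, O4, C3 and C2 make up one ring of five atoms. C2 carries two methyl groups, C3 the aldehyde group and C7 the isopropyl group. The formal charges drawn on S9 and O4 are gone from the product. The saddle point between the two ends is exo, with the aldehyde's carbonyl group s-cis to the reacting C2-C3 double bond, and its reacting atoms form a ring of five atoms.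

How high does that saddle point stand above the two separated molecules? And how far does the answer depend on the kind of energy quoted for one and the same set of structures?

One convention comes first: what follows is electronic energy at ωB97M-V/def2-TZVP on geometries from B3LYP-D3(BJ)/def2-SVP in the gas phase wherever nothing else is named, with each barrier counted from the separated molecules. The calculation finds a 22.5 kcal/mol barrier in electronic energy above the separated molecules at ωB97M-V/def2-TZVP//B3LYP-D3(BJ)/def2-SVP in the gas phase. This bare figure is the start of a ladder of kinds of energy.

Take the first rung. Going from electronic energy to electronic energy with zero-point energy at B3LYP-D3(BJ)/def2-SVP in the gas phase raises the barrier, counted from the separated molecules, by 1.7 kcal/mol. The barrier itself comes out as a 24.2 kcal/mol barrier in electronic energy with zero-point energy above the separated molecules at ωB97M-V/def2-TZVP//B3LYP-D3(BJ)/def2-SVP in the gas phase.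

Take the second rung. Going from electronic energy to enthalpy at B3LYP-D3(BJ)/def2-SVP in the gas phase moves the barrier, counted from the separated molecules, by 0.9 kcal/mol, which counts as about the same. The barrier of this kind stands at a 23.4 kcal/mol barrier in enthalpy above the separated molecules at ωB97M-V/def2-TZVP//B3LYP-D3(BJ)/def2-SVP in the gas phase.

Take the third rung. Going from electronic energy to free energy (harmonic, 1 atm) at B3LYP-D3(BJ)/def2-SVP in the gas phase raises the barrier, counted from the separated molecules, by 15.8 kcal/mol. The step then faces a 38.4 kcal/mol barrier in free energy (harmonic, 1 atm) above the separated molecules at ωB97M-V/def2-TZVP//B3LYP-D3(BJ)/def2-SVP in the gas phase.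

The treatment of the low modes is the next setting. Going from electronic energy to free energy (low modes after Grimme, 1 atm) at B3LYP-D3(BJ)/def2-SVP in the gas phase raises the barrier, counted from the separated molecules, by 16.3 kcal/mol. That treatment places the step at a 38.8 kcal/mol barrier in free energy (low modes after Grimme, 1 atm) above the separated molecules at ωB97M-V/def2-TZVP//B3LYP-D3(BJ)/def2-SVP in the gas phase.

The standard state remains: it is the reference condition of a free energy, and for a dissolved species it is a set concentration of that species, where a gas has a set pressure. Going from electronic energy to free energy (harmonic, 1 M) at B3LYP-D3(BJ)/def2-SVP in the gas phase raises the barrier, counted from the separated molecules, by 13.9 kcal/mol. On this standard state the step faces a 36.5 kcal/mol barrier in free energy (harmonic, 1 M) above the separated molecules at ωB97M-V/def2-TZVP//B3LYP-D3(BJ)/def2-SVP in the gas phase. Going from electronic energy to free energy (low modes after Grimme, 1 M) at B3LYP-D3(BJ)/def2-SVP in the gas phase raises the barrier, counted from the separated molecules, by 14.4 kcal/mol. With the low-mode treatment in place once more, the step faces a 37.0 kcal/mol barrier in free energy (low modes after Grimme, 1 M) above the separated molecules at ωB97M-V/def2-TZVP//B3LYP-D3(BJ)/def2-SVP in the gas phase.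

What remains is the other end of the path, the product `CC(C)[C@@H]1SO[C@@H](C=O)C1(C)C`. The path shows a reaction energy in electronic energy between the minima at the two ends of the path at B3LYP-D3(BJ)/def2-SVP in the gas phase that comes to -23.9 kcal/mol. The step has a reaction energy in electronic energy between the minima at the two ends of the path at ωB97M-V/def2-TZVP//B3LYP-D3(BJ)/def2-SVP in the gas phase that comes to -20.4 kcal/mol.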